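`CCC(=O)/[CH:8]=[CH:7]/[CH:6]=[CH:4]/COC[CH:9]=[CH2:5]`

A: Read the groups off the chain first. C8 carries the carbonyl group of an ethyl ketone and is double-bonded to C7. C7 is joined by a single bond to C6, and C6 is double-bonded to C4, so C8, C7, C6 and C4 make up a conjugated diene with the ketone on one terminus. C6 and C7 carry only hydrogen beside their neighbours in the chain. C4 carries a methylene group, which leads through an ether oxygen and a second methylene group to C9. C9 is double-bonded to C5, a bare methylene end.

B: So the ether tether links C4 and C9, and C5 has only hydrogens on it. Show me the step as drawn.

A: Here it is: `CCC(=O)/[CH:8]=[CH:7]/[CH:6]=[CH:4]/COC[CH:9]=[CH2:5]>>CCC(=O)[C@@H:8]1[CH2:5][C@H:9]2COC[C@@H:4]2[CH:6]=[CH:7]1`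

B: Then list the bonds that the drawing changes.

A: Two bonds form, C4-C9 and C8-C5. In the drawing, C9-C5, C4-C6 and C7-C8 each drop to a single bond, and C6-C7 rises to a double bond.

B: Now count the rings on the right-hand side.

A: The product has a six-membered carbocycle fused to a five-membered ring that holds the ether oxygen. The ethyl ketone stays on the six-membered ring as a side group, and that ring keeps one double bond. C8, C9 and C4 are stereocentres in the drawn product.

A: As drawn, from left to right, this step is an intramolecular Diels-Alder reaction.

B: Which level do we work with?

A: The level is B3LYP-D3(BJ)/def2-SVP in the gas phase and the energies are given in electronic energy, unless something else is named; a barrier is counted from the minimum at the reactant end of the path. The bond orders are of Wiberg's kind, in the IAO basis and the charges are IAO charges.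

B: Where does the transition state lie?

A: The transition state lies at 49% of the stretch of the path in which the bonds change. Look at C4-C9 and C8-C5 there: at 49% of the stretch of the path in which the bonds change the electronic energy at B3LYP-D3(BJ)/def2-SVP in the gas phase is 16.8 kcal/mol above the minimum at the reactant end of the path, with C4-C9 at 2.12 Å (bond order 0.39), C8-C5 at 2.36 Å (0.32).

B: How far have the bond changes come at that saddle point?

A: Judged by how far the bond changes have come, the transition state is early.

B: How high is the barrier?

A: The calculation gives a barrier in electronic energy above the minimum at the reactant end of the path at B3LYP-D3(BJ)/def2-SVP in the gas phase that comes to 16.8 kcal/mol. Beside it stands a barrier in electronic energy above the minimum at the reactant end of the path at ωB97M-V/def2-TZVP//B3LYP-D3(BJ)/def2-SVP in the gas phase that comes to 21.0 kcal/mol. In the optimised transition state the ring fusion is trans, and the carbonyl group on C8 is s-cis, its oxygen on the same side of its bond to C8 as the double bond C7-C8. The path runs in one stage.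

B: And at a point beyond the transition state?

A: Take C4-C9 and C8-C5 again: at 97% of the stretch of the path in which the bonds change the electronic energy at B3LYP-D3(BJ)/def2-SVP in the gas phase is 18.4 kcal/mol below the minimum at the reactant end of the path, with C4-C9 at 1.59 Å (bond order 0.93), C8-C5 at 1.78 Å (0.89). The point at 97% of that stretch is not the path's end: its energy stands 13.6 kcal/mol above the minimum at the product end of the path. The step as a whole has a reaction energy in electronic energy between the minima at the two ends of the path at B3LYP-D3(BJ)/def2-SVP in the gas phase that comes to -32.0 kcal/mol.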